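The question is which bonds change when this chlorinated lactone splits, what stands at the atoms involved, and what the calculation gives for its barrier. The reactant `O=[C:9]1[O:3][CH2:5][C@H:7]1Cl` is a four-membered ring in which C7 bears a chlorine and a hydrogen, C5 bears two hydrogens, and C9 bears an exocyclic carbonyl oxygen. The products as drawn are `O=[C:9]=[CH:7]Cl` and `[O:3]=[CH2:5]`. The step drawn here, read from left to right, is a [2+2] cycloreversion of a beta-lactone to a ketene and a carbonyl compound. The ring runs C9, O3, C5, C7 and back to C9, with O3 as the ring oxygen of the ester group. Two bonds break: C7-C5 and O3-C9. C7-C9 rises to a double bond, and C9 is then the central carbon of chloroketene. C5-O3 rises to a double bond, and C5 is then the carbon of formaldehyde. C7 is a stereocentre as drawn in the reactant; in chloroketene it is none. Every barrier is taken from the reactant at its lowest located minimum; no structure was relaxed in a solvent model: each such model acts on the gas-phase geometries as they are; the level is B3LYP-D3(BJ)/def2-SVP throughout, and the kind of energy is electronic. The barrier of this step is 55.0 kcal/mol in a conductor-like polarizable continuum model of acetonitrile, 55.8 kcal/mol in the SMD (solvation model based on density) continuum model of acetonitrile, a shift of +0.8 kcal/mol with the change of model. In the class as counted, 167 steps, the shift of the barrier has +0.5 kcal/mol as its median and +0.3 kcal/mol to +0.8 kcal/mol as the span of eight in ten; this step belongs to those counted and lies at the upper edge of that span. Where a further step of this class comes in, its barrier in the conductor-like model of acetonitrile plus 0.5 kcal/mol stands for the one in the SMD model of acetonitrile, the margin being 0.3 kcal/mol, the farthest that the span runs from its median; no error of a continuum model is in that margin, only the spread of the shift; more than half of the median shift is margin here (0.3 kcal/mol of 0.5 kcal/mol): the direction carries to a further step, the size much less so. With this step's own numbers the rule reads 55.0 kcal/mol plus 0.5 kcal/mol, or 55.5 kcal/mol, beside 55.8 kcal/mol computed in the SMD model of acetonitrile; the two lie 0.3 kcal/mol apart, inside the margin; with nothing added the gap would be 0.8 kcal/mol.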